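`c1ccc([C:6]#[N+:7][CH2-:9])cc1.N#CC[CH:3]=[CH2:5]>>N#CC[C@@H:3]1[C:6](c2ccccc2)=[N:7][CH2:9][CH2:5]1`

`c1ccc([C:6]#[N+:7][CH2-:9])cc1.FC(F)(F)[CH:3]=[CH2:5]>>FC(F)(F)[C@@H:3]1[C:6](c2ccccc2)=[N:7][CH2:9][CH2:5]1`

Taken from left to right as drawn, the one reaction is a 1,3-dipolar cycloaddition of a nitrile ylide to an alkene and so is the other.

One group separates the two reactions: the cyanomethyl member carries a cyanomethyl group on C3 of the alkene, and the trifluoromethyl member carries a trifluoromethyl group on that atom. The left-hand side of each reaction holds two separate molecules. One is the nitrile ylide, common to both members, with a phenyl ring on C6, C6 triply bonded to N7, and N7 singly bonded to the methylene carbon C9; N7 bears a formal positive charge and C9 a formal negative charge. The other is the alkene, in which C3 is doubly bonded to the terminal carbon C5. The right-hand side of each reaction holds one molecule, with a five-membered ring of C3, C6, N7, C9 and C5 and no formal charges. Two bonds form in both members: C6-C3 and C9-C5. C3-C5 drops to a single bond, and C6 and N7 are doubly bonded in the ring. No connection between atoms is lost. The changed group stands on C3 on both sides, directly on an atom whose bonds change: on the left-hand side it is attached to an alkene carbon, on the right-hand side to a ring carbon bonded to C6 and C5. In the cyanomethyl member a methylene carbon links C3 to the cyano group; in the trifluoromethyl member one carbon bearing three fluorine atoms is bonded to C3.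

At neither level is a structure relaxed again: reactants and products stand as optimised at B3LYP-D3(BJ)/def2-SVP; reaction energies are ranked with their signs, the more negative being the lower, and not ranked at 1.0 kcal/mol or less apart; one definition serves both members: right-hand side less left-hand side, taken between the separate, relaxed molecules of the two sides; neither the kind of energy nor the medium changes: each number is an electronic reaction energy in the gas phase. The reaction energies at B3LYP-D3(BJ)/def2-SVP are -72.7 kcal/mol (the cyanomethyl member) and -75.1 kcal/mol (the trifluoromethyl member); the difference comes to 2.4 kcal/mol, and the lower value belongs to the trifluoromethyl member. Taken at ωB97M-V/def2-TZVP, the reaction energy is -78.5 kcal/mol in the cyanomethyl member's case and -79.5 kcal/mol in the trifluoromethyl member's; with a difference of 1.0 kcal/mol no lower member is named. The trifluoromethyl member's reaction energy less the cyanomethyl member's equals the energy of an exchange on paper, in which the trifluoromethyl member's reaction runs forwards and the cyanomethyl member's backwards. As the level changes, the cyanomethyl member's reaction energy shifts by -5.8 kcal/mol, the trifluoromethyl member's by -4.4 kcal/mol; the difference reads -2.4 kcal/mol at B3LYP-D3(BJ)/def2-SVP and -1.0 kcal/mol at ωB97M-V/def2-TZVP and so changes by 1.4 kcal/mol. The count for this class covers 149 pairs built from 176 reactions: a pair's difference changes by a median of 0.5 kcal/mol, against 6.7 kcal/mol for a reaction energy alone, both as sizes; in eight pairs out of ten the change is 1.1 kcal/mol or less; a lower member can be named at B3LYP-D3(BJ)/def2-SVP in 115 pairs: at ωB97M-V/def2-TZVP the same member is lower in 108, the other in none, and the call is too close in 7; this pair was itself counted. If the pair is a new one of this class, the difference at ωB97M-V/def2-TZVP can be put equal to the one at B3LYP-D3(BJ)/def2-SVP, a rule that is off by 1.1 kcal/mol or less eight times out of ten; the ranking is kept in 108 of 115 ranked pairs; for a single reaction energy the median shift is 6.7 kcal/mol, two times the difference's 0.5 kcal/mol or more; agreement between the two settings is counted; the accuracy of either level is a separate matter. This pair's own difference changes by 1.4 kcal/mol between the two settings, outside the rule's 1.1 kcal/mol; the trifluoromethyl member lies lower at B3LYP-D3(BJ)/def2-SVP, while at ωB97M-V/def2-TZVP no lower member can be named.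

How often such an estimate holds was counted on some computed cases of the class; for further cases it may hold less often.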